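What the forecaster could see were the structures, the bonds that change and what was asked; what it could not see was any number of the calculation. The step as drawn is `CC(C)([N:1](C[C@H](O)COc1c2c(ccc1)[nH]cc2)CC1CCCC1)C.[Br:5][CH2:3]C=C>>C=C[CH2:3][N@+:1](CC1CCCC1)(C[C@H](O)COc1cccc2[nH]ccc12)C(C)(C)C.[Br-:5]`. The drawing shows an SN2 attack on an alkyl halide by a tertiary amine. In the reactants N1 is neutral and bonded to three carbons, and C3 carries Br5. In the products N1 is positively charged and bonded to four carbons, and Br5 is a bromide anion. N1-C3 forms and C3-Br5 breaks.

The forecaster pictured the lone pair on N1 attacking C3 from the back, with bromide leaving. It reasoned that a neutral pair would become a cation and an anion, and that this separation of charge would cost energy. The forecaster argued that a tert-butyl group, a cyclopentylmethyl group and a substituted chain on N1 would make a fourth bond costly. The forecaster thought that the vinyl group beside C3 would help. It reasoned that the secondary hydroxyl group could reach the departing bromide, and that this contact would ease the growing negative charge. The forecaster judged the barrier by setting the cost at N1 against these two aids. The carbon-bromine bond C3-Br5 should be stretched well beyond its normal length. The forecaster assumed that the groups on N1 would keep the forming N1-C3 bond long.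

Now to the calculation. OrbMol v2 (a neural network potential) supplied both energies and geometries. Numbers mean gas-phase electronic energy, measured from the separate molecules, unless noted. The step has a barrier that comes to 22.8 kcal/mol. The blind guess of 17.0 kcal/mol for the barrier proved 5.8 kcal/mol too low. One initial conformer lies behind the barrier.

The next question is the geometry around C3, which comes with an angle N1-C3-Br5 of 161° in the transition state. Wiberg bond orders and charges are from GFN2-xTB. The two changing bonds come in with an N1-C3 bond order of 0.37 at the saddle and a C3-Br5 bond order of 0.40.

The reference for the forming bond is N1-C3 measuring 1.54 Å at the path's product end. Next comes N1-C3 measuring 1.99 Å in the transition state. The guess of 2.12 Å for N1-C3 ended up 0.13 Å too long. The reference for the breaking bond is C3-Br5 measuring 1.96 Å in the path's first minimum. Beside it stands C3-Br5 measuring 2.63 Å at the saddle. The guess of 2.50 Å for C3-Br5 turned out 0.13 Å too short. The potential approximates ωB97M-V in def2-TZVPD.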